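The bonds that have to be made and broken in this step carry the atom labels of the reaction as drawn: `CO/[CH:5]=[CH:6]/C=O.C[C:8](=[O:10])[O:2][OH:4]>>CO[C@@H:5]1[C@@H:6](C=O)[O:4]1.C[C:8]([OH:10])=[O:2]`. The step drawn here, read from left to right, is an epoxidation of an alkene by a peracid (the Prilezhaev reaction).

The alkene is `CO/[CH:5]=[CH:6]/C=O`, and its double bond is C5-C6. Each of these two carbons carries one hydrogen. C5 also carries a methoxy group, joined through its oxygen, and C6 carries a formyl group, joined through its carbonyl carbon. The two groups are drawn trans across the double bond. The oxidant is the peracid `C[C:8](=[O:10])[O:2][OH:4]`. Its C8 carries a methyl group, is double-bonded to O10 and single-bonded to O2. O2 is joined to O4, and O4 to H4, so O4 is the end of the peroxide chain and bears the hydrogen.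

O4 is the atom handed over to the alkene: C5-O4 forms, C6-O4 forms, and C5-C6 drops to a single bond. On the peracid side, O4-O2 breaks and O4-H4 breaks. H4 passes across to the carbonyl oxygen of the peracid, where H4-O10 forms. C8-O10 drops to a single bond, and O2-C8 rises to a double bond. The methoxy group, the formyl group and the methyl group stay intact as drawn.

The new ring stands in `CO[C@H:5]1[O:4][C@@H:6]1C=O`: a three-membered ring of two carbons and one oxygen. In it C5 bears the methoxy group and a hydrogen, and C6 bears the formyl group and a hydrogen. The second product is the carboxylic acid `C[C:8](=[O:2])[OH:10]`, with the former H4 on O10 as its hydroxyl hydrogen and O2 as its carbonyl oxygen.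

On geometries from B3LYP-D3(BJ)/def2-SVP throughout: electronic energies in the gas phase, with barriers from the separated molecules. From M06-2X/def2-TZVP to ωB97M-V/def2-TZVP this step's barrier goes from 31.0 kcal/mol to 27.5 kcal/mol: by -3.5 kcal/mol. The 176 steps of its class computed alike show -3.9 kcal/mol in the median for that change, eight of ten between -4.4 kcal/mol and -3.1 kcal/mol: this step lies inside that span. What to allow for on a next step of this class computed alike: 0.8 kcal/mol around the barrier at M06-2X/def2-TZVP with the class's median added, as in eight of ten or more of these steps. This step's own sum, 27.1 kcal/mol, misses its barrier at ωB97M-V/def2-TZVP by 0.4 kcal/mol: within the allowance; with nothing added the two barriers lie 3.5 kcal/mol apart; this step is itself among the 176 steps counted.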